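The groups beside the reacting atoms can be read off the drawn reaction, `[CH:8]#[N+:6][CH2-:1].c1coc(C[C:9]#[CH:3])n1>>c1coc(C[C:9]2=[CH:3][CH2:1][N:6]=[CH:8]2)n1`. In `[CH:8]#[N+:6][CH2-:1]`, C8 is a terminal carbon carrying one hydrogen and triply bonded to N6. N6 bears the formal positive charge and is also bonded to C1, a methylene end with the formal negative charge. N6 thus stands in the middle of a chain of three atoms, and C8 and C1 are its two ends. In `[CH:3]#[C:9]Cc1ncco1`, C3 is a terminal alkyne carbon carrying one hydrogen, and C9 carries a methylene group as its substituent. That methylene group links the alkyne to a five-membered ring holding one oxygen and one nitrogen. This ring keeps its bonds as drawn. C8 joins C9 and C1 joins C3, so a ring closes through C9, C3, C1, N6 and C8. That new ring, as drawn in the product, has five members. The substituent stays on C9, next to the new bond C8-C9, while C3 keeps its hydrogen and takes the new bond C1-C3. C9-C3 and N6-C8 are each drawn triple on the left and double on the right. As drawn, the product carries no formal charges. As drawn, from left to right, this step is a 1,3-dipolar cycloaddition of a nitrile ylide to an alkyne.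

The path can now be followed from the reactant end. The level is B3LYP-D3(BJ)/def2-SVP in the gas phase, the energies are given in electronic energy and a barrier is counted from the complex of the two partners, unless something else is named. The bond orders are of Wiberg's kind, in the IAO basis and the charges are IAO charges. For the atom pairs C8 with C9 and C1 with C3, the point at 3% of the stretch of the path in which the bonds change has an electronic energy at B3LYP-D3(BJ)/def2-SVP in the gas phase of 7.4 kcal/mol above the complex of the two partners, with 2.70 Å for C8-C9 (bond order 0.06), 2.76 Å for C1-C3 (0.06).

How high is the barrier to joining these two pairs of atoms? The calculation gives an 11.2 kcal/mol barrier above the complex of the two partners, in electronic energy at B3LYP-D3(BJ)/def2-SVP in the gas phase. Beside it stands an 11.1 kcal/mol barrier above the complex of the two partners, in electronic energy at ωB97M-V/def2-TZVP//B3LYP-D3(BJ)/def2-SVP in the gas phase. Where does the transition state lie on the stretch? 27% of the stretch of the path in which the bonds change lies before the transition state. And how far have the bond changes come at that saddle point? Judged by how far the bond changes have come at the transition state, 20% on average (under 40% early, over 60% late), the transition state is early; the per cent of the stretch says where it lies on the way, which is another measure. Along the path the bonds change in one stage.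

The bonds to read again are C8-C9 and C1-C3, and for them the point at 100% of the stretch of the path in which the bonds change has an electronic energy at B3LYP-D3(BJ)/def2-SVP in the gas phase of 77.1 kcal/mol below the complex of the two partners, with 1.56 Å for C8-C9 (bond order 1.03), 1.65 Å for C1-C3 (0.98). From the point at 100% of that stretch the energy has 10.5 kcal/mol yet to fall to the minimum at the product end of the path. The calculation finds a -87.6 kcal/mol reaction energy between the minima at the two ends of the path, in electronic energy at B3LYP-D3(BJ)/def2-SVP in the gas phase.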